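`C[C:7]1=[C:8](c2ccco2)[N:2](C)[C:10](=[O:5])[C:1]1=[O:4]`

Two bonds have to break, N2-C10 and C10-C1, in `C[C:7]1=[C:8](c2ccco2)[N:2](C)[C:10](=[O:5])[C:1]1=[O:4]>>C[C:7](/[C:8](c1ccco1)=[N:2]/C)=[C:1]=[O:4].[C-:10]#[O+:5]`. The step drawn here, read from left to right, is a loss of carbon monoxide from a pyrrole-2,3-dione to an imidoylketene. The reactant is a five-membered ring of N2, C10, C1, C7 and C8. C10 and C1 are neighbouring carbonyl carbons, with O5 on C10 and O4 on C1. N2 carries a methyl group, C7 carries a methyl group, and C8 carries a furan ring, joined through the furan carbon next to the furan oxygen. Every atom pair bonded in the products is already bonded in the reactant. Both breaking bonds end at C10, and C10 ends up with O5 as a separate molecule. In that molecule C10-O5 rises to a triple bond, drawn with a formal negative charge on C10 and a formal positive charge on O5. In the open chain, N2-C8 rises to a double bond, C7-C8 drops to a single bond and C1-C7 rises to a double bond. C8 is then an imine carbon, and C1 is the ketene carbon, double-bonded to both C7 and O4. The structures are the gas-phase ones throughout, and a solvent model is laid on them in single-point calculations; every barrier here is an electronic energy at B3LYP-D3(BJ)/def2-SVP; the zero of every barrier is the reactant at its lowest located minimum. From the gas phase to a conductor-like polarizable continuum model of toluene this step's barrier goes from 53.2 kcal/mol to 55.9 kcal/mol, and the shift is +2.7 kcal/mol. Among the steps counted for the class, 245 in all, the median of the shifts is +2.8 kcal/mol, and +2.1 kcal/mol to +3.2 kcal/mol is the span of eight in ten; this step is one of the counted; it lies within that span. Should a further step of the class come up, the barrier in the gas phase plus 2.8 kcal/mol serves as the estimate of the one in the conductor-like model of toluene, plus or minus 0.7 kcal/mol (so far does the span reach from its median); no error of a continuum model is in that margin, only the spread of the shift. Taking this step as the case, 53.2 kcal/mol plus 2.8 kcal/mol is 56.0 kcal/mol, while the conductor-like model of toluene gives 55.9 kcal/mol, a distance of 0.1 kcal/mol, inside the margin; with nothing added the gap would be 2.7 kcal/mol.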